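`C[C@@:2](c1ccccc1F)([CH2:3][CH:8]=[CH2:4])[CH:9]=[CH2:7]`

Six atoms make up the ring in which the bonds change: C2, C3, C8, C4, C7 and C9. Take nothing on trust here; check each atom against its label. The reaction as drawn is `C[C@@:2](c1ccccc1F)([CH2:3][CH:8]=[CH2:4])[CH:9]=[CH2:7]>>C/[C:2](c1ccccc1F)=[CH:9]/[CH2:7][CH2:4][CH:8]=[CH2:3]`.

C2 is the quaternary carbon of the reactant: it carries a methyl group, a fluorinated benzene ring, one arm running through C3 and C8 to C4, and another running through C9 to C7. The methyl group and the benzene ring stand outside the ring of six. C8 is double-bonded to C4, and C9 to C7. What must change? C4-C7 forms and C3-C2 breaks. C8-C3 rises to a double bond, as does C2-C9, while C4-C8 and C9-C7 each drop to a single bond. In the product, C2 holds its methyl group, its benzene ring and a double bond to C9, C7 is joined to C4, and C3 is a methylene end.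

As drawn, from left to right, this step is a Cope rearrangement.

The drawing gives no height for this step, no place for its transition state and no distance between C4 and C7. Those need terms that can be checked. What follows is electronic energy at B3LYP-D3(BJ)/def2-SVP in the gas phase, with each barrier counted from the minimum at the reactant end of the path, wherever nothing else is named. Likewise, the bond orders are of Wiberg's kind, in the IAO basis.

Near the start of the stretch in which the bonds change, how far apart are C4 and C7, and how long is C3-C2?

4% into the stretch of the path in which the bonds change, the electronic energy at B3LYP-D3(BJ)/def2-SVP in the gas phase stands at 10.4 kcal/mol above the minimum at the reactant end of the path; C4-C7 is 2.60 Å long (bond order 0.06), C3-C2 is 1.64 Å long (0.90). The path runs in one stage.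

Where, then, does the transition state lie? The transition state comes at 50% of the stretch of the path in which the bonds change.

And how high does it stand? The calculation gives a barrier of 29.1 kcal/mol at B3LYP-D3(BJ)/def2-SVP in the gas phase, in electronic energy, above the minimum at the reactant end of the path. Beside it stands a barrier of 36.3 kcal/mol at ωB97M-V/def2-TZVP//B3LYP-D3(BJ)/def2-SVP in the gas phase, in electronic energy, above the minimum at the reactant end of the path.

How far through their change in bond order have C4-C7 and C3-C2 come at that saddle point? At the transition state the two forming and breaking bonds stand, on average, at 48% of their change in bond order; under 40% counts as early and over 60% as late, so it is central; the per cent of the stretch measures something else, the place on the way. At the saddle point the ring of C2, C3, C8, C4, C7 and C9 is a chair.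

Test the same two bonds once more: what are C4-C7 and C3-C2 on the far side of the transition state? 77% into the stretch of the path in which the bonds change, the electronic energy at B3LYP-D3(BJ)/def2-SVP in the gas phase stands at 19.2 kcal/mol above the minimum at the reactant end of the path; C4-C7 is 1.82 Å long (bond order 0.79), C3-C2 is 2.38 Å long (0.15).

The path goes on beyond the point at 77% of that stretch: the energy there is still 28.2 kcal/mol above the minimum at the product end of the path. The whole step has a reaction energy of -9.0 kcal/mol at B3LYP-D3(BJ)/def2-SVP in the gas phase, in electronic energy, between the minima at the two ends of the path.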